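Every bond survives this step, and the start and the end share one drawing; only the angle about one single bond moves. On the board we put compound P, `CCCN(CCC)c1c([n:5][c:8](-[c:1]2[c:4]([Cl:9])cc(c[cH:3]2)Cl)[c:7]2c1ccc[cH:6]2)C`, where a benzene ring carrying chlorines hangs from a six-membered nitrogen ring, itself fused to a benzene ring. Beside it we put compound Q, `o1cccc1[C@@H]1N[n:14]2c(n[n:10][c:15]2-[c:11]2[cH:12]c(cc[c:16]2[Cl:13])OC)S1`, where a benzene ring carrying a chlorine and a methoxy group hangs from a five-membered nitrogen ring, itself fused to a five-membered ring holding sulfur. Each shows the passage of two joined aromatic rings through one plane. At the moving part both drawings share a benzene carbon bonded to a ring carbon with a nitrogen neighbour; they part at the size of that partner ring, six members around C8 and five around C15. Both energies and geometries are those of OrbMol v2, which is a neural network potential. We start at C1-C8 and walk round the axis. Next to the axis of compound P, C3 bears a hydrogen, C4 bears a chlorine, N5 is bare and C7 belongs to a fused ring. To reach one plane, each edge of one ring slides past an edge of the other, and we now pair the edges. At the top C4 of compound P faces N5 and C3 faces C7. At the outset the twist of one ring against the other of compound P is about 70°, at the top 12°, at the finish about 75°. One saddle point was computed for each molecule, and others may exist. What do the paired edges look like up there? On the edge where C4 of compound P faces N5, the closest contact at the top is Cl9···N5 at 2.78 Å. On the edge where C3 of compound P faces C7, the closest contact at the top is H3···H6 at 1.65 Å. The torsion angle C4-C1-C8-C7 of compound P is 165° at the top. We check the frame around the bond as well. C1-C8 of compound P goes from 1.49 Å at the outset to 1.51 Å at the top and to 1.49 Å at the finish. At the outset the angle C4-C1-C8 of compound P is 123°, at the top 123°, at the finish 122°. Now we cross to the other drawing and pair its edges the same way. Around C11-C15 of compound Q, C16 bears a chlorine, C12 bears a hydrogen, N14 belongs to a fused ring and N10 is bare. At the top C16 of compound Q faces N10 and C12 faces N14. A word on our tools belongs here. The potential approximates ωB97M-V with def2-TZVPD. The twist of one ring against the other of compound Q moves from about 55° through 8° at the top to about 45°. Where C16 of compound Q passes N10, the nearest approach is Cl13···N10 at 2.94 Å. What does each passage cost? Gas-phase electronic energy is meant, counted from the first minimum. We write down a barrier of 18.5 kcal/mol for compound P and a saddle point 4.7 kcal/mol above the start for compound Q. Each barrier comes from one starting conformer only. We turn to the end points next. The end minus the start of compound P is 0.7 kcal/mol, too little to call one the lower. The end of compound Q lies 2.2 kcal/mol above the start. From compound Q to compound P the barrier goes up by 13.8 kcal/mol. We look back at the board, where the rest of each drawing also parts company, with propyl groups on an amino nitrogen in compound P and a furan ring on a sulfur-bearing ring in compound Q. These are different molecules, so a gap in barrier need not come from the axis alone.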